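The reaction as drawn is `C[C:3](C)=[CH:1]N.C=[C:6](C)[NH:2]N>>C=[C:6](C)[C:3](C)(C)[C@H:1](N)[NH:2]N`. In `C[C:3](C)=[CH:1]N` the carbon C3 carries two methyl groups and is doubly bonded to C1, and C1 carries an amino group and one hydrogen. In `C=[C:6](C)[NH:2]N` the carbon C6 carries a methyl group and a methylene end, and it is bonded to N2, which carries one hydrogen and an amino group. In `C=[C:6](C)[C:3](C)(C)[C@H:1](N)[NH:2]N` the carbon C3 has four carbon neighbours: its two methyl groups, C6 and C1. C1 now has two nitrogen neighbours, its own amino group and N2.

Reading the two sides against each other fixes the bonds at stake. C6-C3 forms, N2-C1 forms, N2-C6 breaks, and C3-C1 drops to a single bond. The double bond to the methylene end stands on both sides as drawn, and so does the nitrogen-nitrogen bond at N2. The reacting atoms C6, C3, C1 and N2 make up a ring of four atoms at the transition state.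

A forecaster reasoned from these structures that neither partner would offer a good electrophile. It expected two nucleophilic alkenes to meet with no polarization to guide them, and it judged a thermal four-center array of this kind to be expensive. The forecaster argued that the carbon-carbon contact should lead within that array. It pictured C3 closing on C6 under the push of the amino group on C1. The bond between N2 and C6 would loosen meanwhile, and N2 would swing onto C1 only once C6 had largely let go of it. The path should thus run in two stages, with carbon-carbon bonding and nitrogen-carbon loosening in the first and the closure of N2 onto C1 in the second. The forecaster concluded that the saddle would come late because the carbon-carbon bond would have to be largely made and the nitrogen-carbon bond largely broken there.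

The calculation allows the step to be followed along its path. From here on, barriers are counted from the complex of the two partners; unless something else is named they are given in electronic energy, in the gas phase, at B3LYP-D3(BJ)/def2-SVP. In the same way, by bond order is meant the Wiberg bond order in the IAO basis, by charge the IAO charge.

The place to begin is the pair of contacts C6-C3 and N2-C1, set beside the N2-C6 bond. 1% into the stretch of the path in which the bonds change, the electronic energy at B3LYP-D3(BJ)/def2-SVP in the gas phase stands at 28.6 kcal/mol above the complex of the two partners; C6-C3 is 2.47 Å long (bond order 0.07), N2-C1 is 2.49 Å long (0.03), N2-C6 is 1.43 Å long (1.02).

Where on the path does the energy reach its maximum? The transition state comes at 49% of the stretch of the path in which the bonds change. The saddle carries a 63.1 kcal/mol barrier in electronic energy above the complex of the two partners at B3LYP-D3(BJ)/def2-SVP in the gas phase. Beside it stands a 62.1 kcal/mol barrier in electronic energy above the complex of the two partners at ωB97M-V/def2-TZVP//B3LYP-D3(BJ)/def2-SVP in the gas phase. The blind forecast of 45.0 kcal/mol for the barrier in electronic energy above the complex of the two partners at B3LYP-D3(BJ)/def2-SVP in the gas phase came out 18.1 kcal/mol too low.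

How do the three bonds stand against one another at that saddle? In the calculation, at the transition state, N2-C1 is less advanced than C6-C3, and at the transition state, N2-C1 is further along than N2-C6. The blind forecast that the transition state would be late does not hold: judged by how far the bond changes have come, the transition state is central.

Do the bonds change together or one after the other? Each of the three can be located by the point at which its own change is midway: C6-C3 reaches half of its change at 32% of the stretch of the path in which the bonds change; N2-C1 reaches half of its change at 51% of that stretch; N2-C6 reaches half of its change at 73% of that stretch. On the sequence of the two new bonds, the blind forecast that C6-C3 would change before N2-C1 along the path holds: along the path N2-C1 lags behind C6-C3. For the bond that breaks, along the path N2-C1 changes before N2-C6, and along the path N2-C6 lags behind C6-C3. The blind forecast that N2 would swing onto C1 only once C6 had largely let go of it therefore does not hold. The blind forecast that the path would run in two stages does not hold: along the path the bonds change in one stage.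

The next place to look is N2-C6, the bond that must break, set against C6-C3 and N2-C1. 74% into the stretch of the path in which the bonds change, the electronic energy at B3LYP-D3(BJ)/def2-SVP in the gas phase stands at 52.4 kcal/mol above the complex of the two partners; C6-C3 is 1.59 Å long (bond order 0.90), N2-C1 is 1.58 Å long (0.84), N2-C6 is 1.74 Å long (0.52). At 74% of that stretch the path is not yet at its end: the energy there lies 57.6 kcal/mol above the minimum at the product end of the path. For the whole step the calculation gives a reaction energy of -5.2 kcal/mol in electronic energy between the minima at the two ends of the path at B3LYP-D3(BJ)/def2-SVP in the gas phase.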